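Two bonds have to be made in `Br[C:5]#[N+:8][O-:3].CC(C)N(C)[C:1]#[N:6]>>CC(C)N(C)[c:1]1[o:3][n:8][c:5](Br)[n:6]1`: C5-N6 and O3-C1. The step drawn here, read from left to right, is a 1,3-dipolar cycloaddition of a nitrile oxide to a nitrile. The nitrile oxide `[O-:3][N+:8]#[C:5]Br` is an open chain of four heavy atoms. C5 bears the bromine and is joined by a triple bond to N8, which carries the formal positive charge, and O3, bonded to N8, carries the formal negative charge. The nitrile `CC(C)N(C)[C:1]#[N:6]` brings the triple bond between C1 and N6. C1 bears an amino nitrogen, and that nitrogen carries one methyl group and one isopropyl group, while N6 is the terminal atom of the molecule and bears no substituent. The new bond C5-N6 joins the carbon end of the nitrile oxide to the nitrogen end of the nitrile, and the new bond O3-C1 joins the oxygen end of the nitrile oxide to the carbon end of the nitrile. C5-N8 and N6-C1 are drawn as triple bonds in the reactants and as bonds of the new ring in the product. The product `CC(C)N(C)[c:1]1[n:6][c:5](Br)[n:8][o:3]1` holds a five-membered ring with no formal charges, in which C5 now bears bromine and N6, and C1 now bears O3 and the amino nitrogen. One level throughout, B3LYP-D3(BJ)/def2-SVP, geometries and harmonic frequencies included; 298.15 K, ideal gases at 1 atm each; in this class two molecules meet at the saddle point; each barrier is taken from the separated molecules. A free energy of activation holds more than the electronic barrier: the changes in zero-point energy and thermal enthalpy, and the entropy change times minus the temperature. The electronic barrier of this step, 7.0 kcal/mol, becomes 18.7 kcal/mol in free energy: the correction amounts to +11.7 kcal/mol. Taken alone the entropy term amounts to +11.8 kcal/mol; joining two freely moving molecules into one unit at the saddle point trades translation and rotation for vibration. The class is counted over 66 steps: their median correction is +12.6 kcal/mol, and four in five of them fall between +11.7 kcal/mol and +13.6 kcal/mol; the step told here lies at the lower end of that range. For a further step of the class: its electronic barrier plus 12.6 kcal/mol, margin 1.0 kcal/mol: enough in at least four of five counted steps. Here: 19.6 kcal/mol by the sum, 18.7 kcal/mol by the calculation: 0.9 kcal/mol apart, inside the margin.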